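`O=C(C(F)(F)F)/[CH:1]=[CH:3]/[CH:5]=[CH:4]\[CH:2]=[C:6]=[O:9]`

Which bonds change when this carbon chain closes, and what does each end of it carry?

Start from the drawing, where C1 bears one hydrogen and a carbonyl group that carries a trifluoromethyl group, and C6, at the other end of the chain, is the ketene carbon, double-bonded to O9: `O=C(C(F)(F)F)/[CH:1]=[CH:3]/[CH:5]=[CH:4]\[CH:2]=[C:6]=[O:9]>>O=C(C(F)(F)F)[C@H:1]1[C:6](=[O:9])[CH:2]=[CH:4][CH:5]=[CH:3]1`.

The step drawn here, read from left to right, is a six-electron ring closure of a dienylketene to a cyclohexa-2,4-dienone.

On the left stands one open-chain molecule, `[O:9]=[C:6]=[CH:2]/[CH:4]=[CH:5]\[CH:3]=[CH:1]\C(=O)C(F)(F)F`. Its carbon chain runs from C1 through C3, C5, C4 and C2 to C6. On the right stands one molecule as well, `O=C1C=CC=C[C@H]1C(=O)C(F)(F)F`, a cyclic ketone with a six-membered ring.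

One new bond appears: C6-C1 forms and closes the ring. No link between two atoms is gone. The double bonds change places instead. C3-C1 drops to a single bond, C4-C5 drops to a single bond, and C6-C2 drops to a single bond. C2-C4 rises to a double bond, and C5-C3 rises to a double bond.

On the product side C6 is the ring's carbonyl carbon. C1 is a saturated stereocentre bearing the hydrogen and the carbonyl group with its trifluoromethyl group, directly next to C6.

Throughout this class one molecule becomes another; a reaction energy here is the product side's energy less the reactant side's, taken between the minima at the two ends of the path; the level is B3LYP-D3(BJ)/def2-SVP in the gas phase, for geometries and harmonic frequencies too; each species counts as an ideal gas at 1 atm, 298.15 K. This step's reaction energy: -20.8 kcal/mol in electronic energy, -17.6 kcal/mol in free energy; the correction is +3.2 kcal/mol. The correction splits into +0.9 kcal/mol from zero-point energy and thermal enthalpy and +2.3 kcal/mol from the entropy term. Over all 550 computed steps in which one molecule becomes another, whatever their class, none larger than 23 non-hydrogen atoms, the median correction is +0.7 kcal/mol, four in five from -1.8 kcal/mol to +3.6 kcal/mol; without a class to go by, the estimate is the electronic reaction energy plus 0.7 kcal/mol, give or take 2.9 kcal/mol. In this class by itself 67 steps are counted: a median correction of +2.8 kcal/mol, with four in five from +2.4 kcal/mol to +3.3 kcal/mol; this step's own correction lies inside that range. The finer rule puts the reaction energy in free energy of a further step of the class at its electronic reaction energy plus 2.8 kcal/mol, margin 0.5 kcal/mol (how far that range reaches from its median); neither margin says how accurate a reaction energy is at this level: each measures the spread of the correction. The coarser rule, worked on this step, gives -20.1 kcal/mol where the calculation has -17.6 kcal/mol: 2.5 kcal/mol apart, inside the coarser rule's margin of 2.9 kcal/mol. By the class's rule the estimate is -20.8 kcal/mol plus 2.8 kcal/mol, or -18.0 kcal/mol: a gap of 0.4 kcal/mol to the computed -17.6 kcal/mol, inside that rule's margin of 0.5 kcal/mol; the nearer estimate is the class's.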